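Two molecules stand on the left of this step. In `C/[N+:4]([O-:8])=[CH:7]/C1CC1` a methyl group sits on the positively charged N4, O8 carries the formal negative charge on that same nitrogen, and C7, doubly bonded to N4, bears a cyclopropyl ring and one hydrogen. In `C/[CH:3]=[CH:5]\C=O` the double bond C3-C5 has a methyl group on C3 and a formyl group on C5. The step as drawn is `C/[N+:4]([O-:8])=[CH:7]/C1CC1.C/[CH:3]=[CH:5]\C=O>>C[N:4]1[O:8][C@H:5](C=O)[C@H:3](C)[C@H:7]1C1CC1`. The step drawn here, read from left to right, is a 1,3-dipolar cycloaddition of a nitrone to an alkene. Two bonds form: C7-C3 forms between the carbon with the cyclopropyl ring and the carbon with the methyl group, and O8-C5 forms between the oxygen and the carbon with the formyl group. C7-N4 drops to a single bond, and so does C3-C5. In `C[C@@H:3]1[C@@H:7](C2CC2)[N:4](C)[O:8][C@@H:5]1C=O` the atoms N4, O8, C5, C3 and C7 make up a five-membered ring, and each group remains on the atom that carried it.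

The saddle point discussed here is endo, with the formyl group s-cis to the reacting C3-C5 double bond. It and the minima on both sides were optimised at B3LYP-D3(BJ)/def2-SVP in the gas phase, and every other level in this discussion is a single point on those geometries. Three questions are open. How high is the barrier at the geometry's own level? How far from that value, and in which direction, does each other level place it? What energy separates the reactants from the product at each level? Unless the sentence names something else, read every energy as electronic energy at B3LYP-D3(BJ)/def2-SVP in the gas phase and every barrier as measured from the separated molecules.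

The shifts come before the values. The geometry's own level carries a dispersion term, and what does that term contribute to this one barrier? At B3LYP-D3(BJ)/def2-SVP, in electronic energy, the D3(BJ) dispersion term lowers the barrier, counted from the separated molecules, by 9.6 kcal/mol. With the term kept, the basis set is the next thing exchanged. With B3LYP-D3(BJ)/def2-SVP as the reference, B3LYP-D3(BJ)/6-31G(d)//B3LYP-D3(BJ)/def2-SVP moves the barrier, counted from the separated molecules, by no more than 0.2 kcal/mol, in electronic energy in the gas phase: the two values count as about the same. A second exchange of basis set gives a shift of its own. With B3LYP-D3(BJ)/def2-SVP as the reference, B3LYP-D3(BJ)/def2-TZVP//B3LYP-D3(BJ)/def2-SVP gives a barrier, counted from the separated molecules, that is 6.2 kcal/mol higher, in electronic energy in the gas phase. Two further single points change both the functional and the basis set. With B3LYP-D3(BJ)/def2-SVP as the reference, M06-2X/6-311+G(d,p)//B3LYP-D3(BJ)/def2-SVP gives a barrier, counted from the separated molecules, that is 4.8 kcal/mol higher, in electronic energy in the gas phase. The remaining single point is of that same double kind. With B3LYP-D3(BJ)/def2-SVP as the reference, ωB97X-D/def2-TZVP//B3LYP-D3(BJ)/def2-SVP gives a barrier, counted from the separated molecules, that is 7.1 kcal/mol higher, in electronic energy in the gas phase.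

Now the barriers themselves, with the geometry's own level at the head. On the geometries optimised at B3LYP-D3(BJ)/def2-SVP, the saddle point's and those of the minima on both sides, the barrier in electronic energy above the separated molecules in the gas phase comes to 5.3 kcal/mol at B3LYP-D3(BJ)/def2-SVP, 14.9 kcal/mol at B3LYP/def2-SVP, 5.1 kcal/mol at B3LYP-D3(BJ)/6-31G(d), 11.5 kcal/mol at B3LYP-D3(BJ)/def2-TZVP, 10.1 kcal/mol at M06-2X/6-311+G(d,p) and 12.4 kcal/mol at ωB97X-D/def2-TZVP.

The remaining question concerns the two ends of the step, taken in the same order of levels. The calculation assigns the step a reaction energy that comes to -24.2 kcal/mol in electronic energy between the separate, relaxed molecules of the two sides at B3LYP-D3(BJ)/def2-SVP in the gas phase. Next stands a reaction energy that comes to -15.5 kcal/mol in electronic energy between the separate, relaxed molecules of the two sides at B3LYP/def2-SVP//B3LYP-D3(BJ)/def2-SVP in the gas phase. Then come a reaction energy that comes to -25.4 kcal/mol in electronic energy between the separate, relaxed molecules of the two sides at B3LYP-D3(BJ)/6-31G(d)//B3LYP-D3(BJ)/def2-SVP in the gas phase and a reaction energy that comes to -17.5 kcal/mol in electronic energy between the separate, relaxed molecules of the two sides at B3LYP-D3(BJ)/def2-TZVP//B3LYP-D3(BJ)/def2-SVP in the gas phase. The remaining two levels give a reaction energy that comes to -31.7 kcal/mol in electronic energy between the separate, relaxed molecules of the two sides at M06-2X/6-311+G(d,p)//B3LYP-D3(BJ)/def2-SVP in the gas phase and a reaction energy that comes to -26.6 kcal/mol in electronic energy between the separate, relaxed molecules of the two sides at ωB97X-D/def2-TZVP//B3LYP-D3(BJ)/def2-SVP in the gas phase.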